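A five-membered ring that opens to a chain: that was the forecaster's first thought on seeing `N#C[c:9]1[n:1][n:2][nH:3][cH:4]1` go to `[H]/[N:3]=[CH:4]/[C-:9](C#N)[N+:1]#[N:2]`. I start where it started.

I read the drawing myself. The ring holds N1, N2, N3, C4 and C9. N3 carries a hydrogen. C9 carries the cyano group. N3-N2 breaks, and the ring is gone. In the product N3 is an imine nitrogen doubly bonded to C4. N1 and N2 hang on C9 as a diazo unit, with a formal positive charge on N1 and a formal negative charge on C9. The hydrogen stays on N3, so no proton has to move.

Now the forecaster's line of thought. The forecaster reasoned that opening the ring gives up the stabilization of the delocalized ring. It reasoned that the open form would be charge-separated, so the step should cost energy overall. The forecaster thought the cyano group would matter, since it stands on the carbon where negative charge was expected to build up. It reasoned that this group should spread that charge and so should bring the barrier down from what the ring's loss alone would demand. The forecaster concluded that the barrier would still be high. The forecaster argued that a step costing energy should have a transition state looking like the product. It expected N3-N2 to be clearly stretched there, and it expected the imine and diazo bonds to be largely developed.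

I turn to the geometry. The calculation gives N3-N2 at 1.35 Å at the reactant end of the path, and then N3-N2 at 2.24 Å at the transition state. How far gone is that bond in electronic terms? One convention is needed here: by bond order is meant the Wiberg bond order in the IAO basis, by charge the IAO charge, at B3LYP-D3(BJ)/def2-SVP. The calculation gives an N3-N2 bond order of 0.31 at the transition state, and N3-N2 has made 78% of its change in bond order. The neighbours come next. The saddle point shows a C4-N3 bond order of 1.81 and an N2-N1 bond order of 2.28. It also shows a C9-C4 bond order of 1.13. As for the course of the path, along the path the bonds change in one stage.

Where does the charge go? On the nitrogen that keeps the hydrogen, the calculation gives a charge of -0.10 e on N3 at the reactant end of the path and a charge of -0.40 e on N3 at the transition state. On its former partner it gives a charge of -0.08 e on N2 at the reactant end of the path and a charge of 0.02 e on N2 at the transition state.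

Now the energies. Their convention comes before them: energies are given in electronic energy at ωB97M-V/def2-TZVP//B3LYP-D3(BJ)/def2-SVP in the gas phase, unless something else is named, and a barrier is counted from the minimum at the reactant end of the path. The calculation gives a 30.9 kcal/mol barrier in electronic energy above the minimum at the reactant end of the path at ωB97M-V/def2-TZVP//B3LYP-D3(BJ)/def2-SVP in the gas phase. For the whole step it gives a reaction energy of 23.3 kcal/mol in electronic energy between the minima at the two ends of the path at ωB97M-V/def2-TZVP//B3LYP-D3(BJ)/def2-SVP in the gas phase.

I go through the guesses one at a time. On the height of the climb: the blind forecast of 32.0 kcal/mol for the barrier in electronic energy above the minimum at the reactant end of the path at ωB97M-V/def2-TZVP//B3LYP-D3(BJ)/def2-SVP in the gas phase came out 1.1 kcal/mol too high, which counts as a hit. On the place of the saddle point along the path: the blind forecast that the transition state would be late holds: the saddle point is late. On the breaking bond: the blind forecast of 2.00 Å for N3-N2 at the transition state came out 0.24 Å too short.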